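`CC/[CH:1]=[N+:3](/C)[O-:6].C[C:4]([N+](=O)[O-])=[CH2:7]>>CC[C@@H:1]1[N:3](C)[O:6][C@:4](C)([N+](=O)[O-])[CH2:7]1`

`C/[CH:1]=[N+:3](/C)[O-:6].C[C:4]([N+](=O)[O-])=[CH2:7]>>C[C@@H:1]1[N:3](C)[O:6][C@:4](C)([N+](=O)[O-])[CH2:7]1`

One class holds both reactions shown: taken from left to right as drawn, either one is a 1,3-dipolar cycloaddition of a nitrone to an alkene.

One group tells the two apart: the ethyl member has an ethyl group on C1, and the methyl member has a methyl group there. Each left-hand side holds two separate molecules. The first is the nitrone, with C1 double-bonded to N3, a positive charge on N3 and a negative charge on O6, which is bonded to N3. The second is the alkene, with a methylene end, C7, double-bonded to C4, and C4 carries a methyl group and a nitro group. Each right-hand side holds one molecule, a ring of five atoms running C1, N3, O6, C4, C7 and back to C1. Two bonds are new in it: C1-C7 forms, and O6-C4 forms. C1-N3 drops to a single bond, and C7-C4 drops to a single bond. The charges on N3 and O6 are gone from the drawing. As for the changed group, it sits directly on C1 on both sides of the arrow, so it is attached to an atom whose bonds change. On the left, that atom is the double-bonded carbon of the nitrone; on the right, it is a ring carbon bonded to N3 and C7.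

Reactants and products keep their gas-phase structures, and the solvent model is applied to these in a single-point calculation; which member has the lower, that is the more negative, reaction energy is said only for differences above 1.0 kcal/mol; for both members the reaction energy is taken between the separate, relaxed molecules of the two sides, right-hand side less left-hand side; what is compared throughout is the electronic reaction energy at B3LYP-D3(BJ)/def2-SVP.

In the gas phase, -32.2 kcal/mol is computed as the reaction energy of the ethyl member, -34.0 kcal/mol as that of the methyl member, so that the methyl member lies 1.8 kcal/mol lower.

The ethyl member's reaction energy in a conductor-like polarizable continuum model of toluene amounts to -30.4 kcal/mol, the methyl member's to -31.7 kcal/mol: the methyl member is lower in reaction energy by 1.3 kcal/mol.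

Subtracting the ethyl member's reaction energy from the methyl member's gives the energy of a formal exchange: the methyl member's reaction forwards, the ethyl member's backwards.

As the medium changes, the ethyl member's reaction energy shifts by +1.8 kcal/mol, the methyl member's by +2.3 kcal/mol; the difference between the two changes by 0.5 kcal/mol, from -1.8 kcal/mol to -1.3 kcal/mol.

For this class the count runs over 286 pairs, which draw on 353 reactions: 0.4 kcal/mol is the median size of a difference's change, 2.1 kcal/mol that of a reaction energy's shift; in eight pairs out of ten the change is 0.7 kcal/mol or less; a lower member is named in the gas phase in 195 pairs; in the conductor-like model of toluene that member stays lower in 176, gives way in none, and the call is too close in 19; this pair was itself counted.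

If a further pair from the class is to be judged, take the difference in the conductor-like model of toluene to be its value in the gas phase: within 0.7 kcal/mol of that value eight times out of ten; of the 195 ranked pairs the ranking survives in 176; one reaction energy alone shifts by 2.1 kcal/mol in the median, at least double the 0.4 kcal/mol of a difference; the 0.7 kcal/mol reflects how the differences scatter, not how accurate the continuum model is.

Held against that rule, this pair's difference changes by 0.5 kcal/mol, within the rule's 0.7 kcal/mol; the methyl member stays the lower member, in the gas phase and in the conductor-like model of toluene.

How often such an estimate holds was counted on some computed cases of the class; for further cases it may hold less often.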